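Before anything is claimed, what do the drawn structures fix? The reactant `C[C@H]1C(c2ccc(Br)cc2)=CCS1(=O)=O` is a five-membered ring with a sulfur atom that carries two oxygens. Its labelled form, `C[C@H:1]1[C:9](c2ccc(Br)cc2)=[CH:8][CH2:5][S:2]1(=O)=O`, puts a methyl group and a hydrogen on C1, a bromophenyl group on the neighbouring C9, a ring double bond between C9 and C8, and two hydrogens on C5. S2 is bonded to both C1 and C5. The E-alkene path is drawn from the reactant's mirror image, `C[C@@H]1C(c2ccc(Br)cc2)=CCS1(=O)=O`, but either enantiomer can take either path.

Which bonds have to change? On both paths they are the same: C1-S2 breaks, C5-S2 breaks, and sulfur dioxide leaves. C1-C9 rises to a double bond, C8-C5 rises to a double bond, and C9-C8 drops to a single bond. What then separates the paths? Only the geometry at the C1-C9 double bond of the diene: the Z-alkene path gives `C=C/C(=C/C)c1ccc(Br)cc1` and the E-alkene path gives `C=C/C(=C\C)c1ccc(Br)cc1`.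

From the structures alone, what might one guess? The forecaster reasoned that the methyl on C1 would make the whole difference. It reasoned that an outward turn of the methyl would lead to the Z-alkene and would put the methyl cis to the aryl group. The forecaster thought that the methyl would then pass the ortho hydrogens of an aryl ring held coplanar for conjugation. The forecaster argued that the aryl could escape only by twisting out of conjugation at a loss of stabilization. The forecaster reasoned that an inward turn would give the E-alkene and would bring the methyl only near the hydrogens on C5. The forecaster judged that this contact would cost less. The forecaster expected that the E-alkene path would have the lower barrier, and it guessed a figure for the gap.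

Barriers are counted from the reactant at its lowest located minimum; unless something else is named they are given in electronic energy, in the gas phase, at ωB97M-V/def2-TZVP//B3LYP-D3(BJ)/def2-SVP. The blind forecast that the E-alkene path would have the lower barrier does not hold: the barrier in electronic energy above the reactant at its lowest located minimum at ωB97M-V/def2-TZVP//B3LYP-D3(BJ)/def2-SVP in the gas phase on the E-alkene path, 37.5 kcal/mol, is higher than that on the Z-alkene path, 32.7 kcal/mol. As for the size of the separation, the blind forecast of 2.0 kcal/mol for the gap by which the E-alkene path would lie below the other, both barriers taken in electronic energy above the reactant at its lowest located minimum at ωB97M-V/def2-TZVP//B3LYP-D3(BJ)/def2-SVP in the gas phase, came out 6.8 kcal/mol too large.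

What is the separation in the calculation? The barrier in electronic energy above the reactant at its lowest located minimum at ωB97M-V/def2-TZVP//B3LYP-D3(BJ)/def2-SVP in the gas phase of the E-alkene path lies 4.8 kcal/mol above that of the Z-alkene path. The Z-alkene path is favoured over the E-alkene path, of the paths computed.

Those are energies; what do the two saddle points look like? How far along the path does each one stand? The transition state is central in both paths. How far have the two bonds to sulfur gone? Bond orders are Wiberg bond orders in the IAO basis, at B3LYP-D3(BJ)/def2-SVP. The two paths are about the same in the C1-S2 distance and the mean share of their change in bond order that the two breaking bonds have made, all at the transition state.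

What remains to tell the structures apart? The saddle points have 2.21 Å for C1-S2 and 2.38 Å for C5-S2 at the Z-alkene transition state, beside 2.20 Å for C1-S2 and 2.45 Å for C5-S2 at the E-alkene transition state. How evenly do the two bonds to sulfur go? The synchronicity at the Z-alkene transition state, 0.91, is larger than that at the E-alkene transition state, 0.85. And which of the two has gone further in the E-alkene structure? C5-S2 is further along than C1-S2 at the E-alkene transition state.

What does each path end at? The reaction energy in electronic energy between the separate, relaxed molecules of the two sides at ωB97M-V/def2-TZVP//B3LYP-D3(BJ)/def2-SVP in the gas phase on the Z-alkene path, 18.1 kcal/mol, is lower than that on the E-alkene path, 19.5 kcal/mol. And with the energies taken from the geometry calculation itself? The barrier in electronic energy above the reactant at its lowest located minimum at B3LYP-D3(BJ)/def2-SVP in the gas phase on the Z-alkene path, 20.2 kcal/mol, is lower than that on the E-alkene path, 23.4 kcal/mol.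

Does the distance at the saddle point go along with the barrier here?

In this pair the lower barrier in electronic energy above the reactant at its lowest located minimum at ωB97M-V/def2-TZVP//B3LYP-D3(BJ)/def2-SVP in the gas phase goes with the shorter C5-S2 distance at the transition state.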